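I start from the drawing: `[CH:1]#[N+:3][CH2-:9].c1coc([C:7]#[CH:8])c1>>c1coc([C:7]2=[CH:8][CH2:9][N:3]=[CH:1]2)c1`. C7 carries the furan ring. C8 carries one hydrogen. C1 carries one hydrogen too. C9 is a methylene end with a formal negative charge. N3 stands between C1 and C9 and bears the formal positive charge. Two bonds must form, C1-C7 and C9-C8. C7-C8 and C1-N3 are each drawn triple on the left and double on the right. So a five-membered ring closes through C1, N3, C9, C8 and C7, and the furan ring stays on C7.

As drawn, from left to right, this step is a 1,3-dipolar cycloaddition of a nitrile ylide to an alkyne.

Before any number, I take up the forecaster's reasoning. The forecaster reasoned that the frontier orbital gap to the alkyne would be small. It reasoned that the dipole would bend easily toward the geometry of the transition state. It judged that the regiochemistry would carry only a small penalty. The forecaster concluded that the barrier should be low. For the overall step, a strongly negative reaction energy was expected. The forecaster reasoned that two pi bonds and the charge-separated dipole would be exchanged for two new carbon-carbon sigma bonds.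

I need a convention before I commit to a number. Energies are given in electronic energy at ωB97M-V/def2-TZVP//B3LYP-D3(BJ)/def2-SVP in the gas phase and a barrier is counted from the separated molecules, unless something else is named. The calculation gives a barrier that comes to 7.3 kcal/mol in electronic energy above the separated molecules at ωB97M-V/def2-TZVP//B3LYP-D3(BJ)/def2-SVP in the gas phase. Concerning this height, the blind forecast of 6.0 kcal/mol for the barrier in electronic energy above the separated molecules at ωB97M-V/def2-TZVP//B3LYP-D3(BJ)/def2-SVP in the gas phase was 1.3 kcal/mol too low, which counts as a hit.

That is one number for one saddle point. I go through the other kinds of energy in turn. Zero-point energy is the vibrational energy that a molecule keeps even at absolute zero. I write down a barrier that comes to 8.2 kcal/mol in electronic energy with zero-point energy above the separated molecules at ωB97M-V/def2-TZVP//B3LYP-D3(BJ)/def2-SVP in the gas phase. Then comes a barrier that comes to 7.8 kcal/mol in enthalpy above the separated molecules at ωB97M-V/def2-TZVP//B3LYP-D3(BJ)/def2-SVP in the gas phase. Now I cross to a barrier that comes to 19.2 kcal/mol in free energy (harmonic, 1 atm) above the separated molecules at ωB97M-V/def2-TZVP//B3LYP-D3(BJ)/def2-SVP in the gas phase. The standard state is next, and I note a barrier that comes to 17.3 kcal/mol in free energy (harmonic, 1 M) above the separated molecules at ωB97M-V/def2-TZVP//B3LYP-D3(BJ)/def2-SVP in the gas phase. The low modes come after that, with a barrier that comes to 19.9 kcal/mol in free energy (low modes after Grimme, 1 atm) above the separated molecules at ωB97M-V/def2-TZVP//B3LYP-D3(BJ)/def2-SVP in the gas phase. I close this list with a barrier that comes to 18.0 kcal/mol in free energy (low modes after Grimme, 1 M) above the separated molecules at ωB97M-V/def2-TZVP//B3LYP-D3(BJ)/def2-SVP in the gas phase.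

Now I keep the geometries and change the method. Level after level on the same structures (the saddle point and the minima on both sides, from B3LYP-D3(BJ)/def2-SVP), the barrier in electronic energy above the separated molecules in the gas phase reads 5.0 kcal/mol at B3LYP-D3(BJ)/def2-SVP, 4.0 kcal/mol at B3LYP-D3(BJ)/6-31G(d), 7.1 kcal/mol at ωB97X-D/def2-SVP and 7.3 kcal/mol at ωB97M-V/def2-TZVP. I take one pair from that row. From B3LYP-D3(BJ)/def2-SVP to ωB97X-D/def2-SVP//B3LYP-D3(BJ)/def2-SVP the barrier, counted from the separated molecules, rises by 2.1 kcal/mol; both barriers are in electronic energy in the gas phase.

Solvent comes at the end of the list. The barrier, counted from the separated molecules, rises by 1.8 kcal/mol on the way from the gas phase into a conductor-like polarizable continuum model of acetonitrile, at B3LYP-D3(BJ)/def2-SVP, in electronic energy. I check a second continuum treatment: the barrier, counted from the separated molecules, rises by 1.2 kcal/mol on the way from the gas phase into the SMD (solvation model based on density) continuum model of acetonitrile, at B3LYP-D3(BJ)/def2-SVP, in electronic energy. I check one more medium: the barrier, counted from the separated molecules, moves by 0.7 kcal/mol on the way from the gas phase into the SMD (solvation model based on density) continuum model of toluene, at B3LYP-D3(BJ)/def2-SVP, in electronic energy: the two values count as about the same.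

Where does the step lead? The path has a reaction energy of -93.6 kcal/mol in electronic energy between the minima at the two ends of the path at ωB97M-V/def2-TZVP//B3LYP-D3(BJ)/def2-SVP in the gas phase. The same path has a reaction energy of -89.6 kcal/mol in electronic energy between the minima at the two ends of the path at B3LYP-D3(BJ)/def2-SVP in the gas phase. The step has a reaction energy of -97.8 kcal/mol in electronic energy between the separate, relaxed molecules of the two sides at ωB97M-V/def2-TZVP//B3LYP-D3(BJ)/def2-SVP in the gas phase. The blind forecast of -76.0 kcal/mol for the reaction energy in electronic energy between the separate, relaxed molecules of the two sides at ωB97M-V/def2-TZVP//B3LYP-D3(BJ)/def2-SVP in the gas phase was 21.8 kcal/mol too high.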